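The bonds to be made can be read off `Br[c:5]1[n:8][n:7][cH:2][n:6][n:3]1.C[C:11]#[CH:9]>>C[C:11]1=[CH:9][C@:5]2(Br)[N:8]=[N:7][C@H:2]1[N:6]=[N:3]2`: C5-C9 and C2-C11 form, joining the ring carbons C5 and C2 to the two alkyne carbons. Nothing is drawn as breaking outright. What remains is a change of bond order in the six-membered ring of `Br[c:5]1[n:8][n:7][cH:2][n:6][n:3]1`: C5-N3, N6-C2, C5-N8 and N7-C2 each drop to a single bond, while N3-N6 and N8-N7 each rise to a double bond. The triple bond C9-C11 of `C#CC` is drawn double in `C[C:11]1=[CH:9][C@:5]2(Br)[N:8]=[N:7][C@H:2]1[N:6]=[N:3]2`, where C5, still bearing the bromine, and C2 are the bridgeheads. As drawn, from left to right, this step is a Diels-Alder reaction of an azine with an alkyne.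

What has to be known? How high is the saddle point between these structures? How much energy separates the two sides? And how far do those two numbers differ from one level to another?

The saddle point and the minima on both sides were optimised at B3LYP-D3(BJ)/def2-SVP in gas phase, and every other level here is a single point on those structures. Unless something else is named, an energy here is an electronic energy at B3LYP-D3(BJ)/def2-SVP in the gas phase and a barrier is counted from the separated molecules. The calculation arrives at a 13.5 kcal/mol barrier at B3LYP-D3(BJ)/def2-SVP in the gas phase, in electronic energy, above the separated molecules. For the two sides it finds a reaction energy of -39.5 kcal/mol at B3LYP-D3(BJ)/def2-SVP in the gas phase, in electronic energy, between the separate, relaxed molecules of the two sides.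

A barrier is always a barrier at some level. What does M06-2X/6-31G(d) give on the same structures? The single points yield a 13.5 kcal/mol barrier at M06-2X/6-31G(d)//B3LYP-D3(BJ)/def2-SVP in the gas phase, in electronic energy, above the separated molecules. Between the two sides they place a reaction energy of -43.5 kcal/mol at M06-2X/6-31G(d)//B3LYP-D3(BJ)/def2-SVP in the gas phase, in electronic energy, between the separate, relaxed molecules of the two sides. What is the shift against the geometry's own level? In electronic energy in the gas phase, the change from B3LYP-D3(BJ)/def2-SVP to M06-2X/6-31G(d)//B3LYP-D3(BJ)/def2-SVP moves the barrier, counted from the separated molecules, by 0.0 kcal/mol: the two values count as about the same.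

The same questions go to PBE0-D3(BJ)/def2-TZVP. Computed there, the step has a 12.2 kcal/mol barrier at PBE0-D3(BJ)/def2-TZVP//B3LYP-D3(BJ)/def2-SVP in the gas phase, in electronic energy, above the separated molecules. The two sides are separated by a reaction energy of -45.4 kcal/mol at PBE0-D3(BJ)/def2-TZVP//B3LYP-D3(BJ)/def2-SVP in the gas phase, in electronic energy, between the separate, relaxed molecules of the two sides. And the shift? In electronic energy in the gas phase, the change from B3LYP-D3(BJ)/def2-SVP to PBE0-D3(BJ)/def2-TZVP//B3LYP-D3(BJ)/def2-SVP lowers the barrier, counted from the separated molecules, by 1.3 kcal/mol.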